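The bonds to be made and broken carry their atom labels in this drawing: `C1CC12[CH:9]=[CH:8][CH:6]=[CH:2]2.C[C:7](C1CC1)=[S:5]>>C[C@@:7]1(C2CC2)[C@H:9]2C3(CC3)[C@H:2]([CH:6]=[CH:8]2)[S:5]1`. The step drawn here, read from left to right, is a hetero-Diels-Alder reaction of a diene with a thiocarbonyl compound. Two bonds form, C9-C7 and C2-S5. The double bond C7-S5 drops to a single bond. C9-C8 and C6-C2 each drop to a single bond as well, and C8-C6 rises to a double bond. The diene is `[CH:8]1=[CH:9]C2([CH:2]=[CH:6]1)CC2`, a five-membered carbon ring with its double bonds at C9-C8 and C6-C2 and one saturated ring carbon lying between C9 and C2. That saturated carbon is shared with a cyclopropane ring, which makes it a spiro centre. The thiocarbonyl compound is `C[C:7](=[S:5])C1CC1`, in which C7 carries a methyl group and a cyclopropyl group beside its double bond to S5. The product, `C[C@:7]1(C2CC2)[S:5][C@H:2]2[CH:6]=[CH:8][C@@H:9]1C21CC1`, is one bridged bicycle. Its six-membered ring runs through C7, C9, C8, C6, C2 and S5, and the spiro carbon forms the bridge between C9 and C2. In the product C7 holds the methyl group, the cyclopropyl group, S5 and C9, with no hydrogen on it. S5 is a ring sulfur bonded to C7 and C2. C9 and C2 each bear one hydrogen and have the spiro carbon as a neighbour. By reaction energy is meant the difference between the separate, relaxed molecules of the two sides; electronic energies in the gas phase are used throughout; one set of geometries, optimised at B3LYP-D3(BJ)/def2-SVP, serves both levels. The reaction energy of this step is -18.2 kcal/mol at B3LYP-D3(BJ)/def2-SVP, -12.0 kcal/mol at B3LYP-D3(BJ)/def2-TZVP; the shift is +6.2 kcal/mol. Over 160 counted steps of this class, the median shift is +5.4 kcal/mol, with eight of ten between +4.4 kcal/mol and +6.3 kcal/mol; among those counted, this step lies inside that span. For a further step of this class, add 5.4 kcal/mol to the value at B3LYP-D3(BJ)/def2-SVP, and the result estimates that step's reaction energy at B3LYP-D3(BJ)/def2-TZVP, usually to within 1.0 kcal/mol, as far as that span reaches from the median; that margin is on the change of level alone. Applied to this step, the rule turns -18.2 kcal/mol into -12.8 kcal/mol (plus 5.4 kcal/mol); the calculation at B3LYP-D3(BJ)/def2-TZVP has -12.0 kcal/mol, 0.8 kcal/mol away, inside the margin; taken over unchanged, the value at B3LYP-D3(BJ)/def2-SVP would lie 6.2 kcal/mol from the one at B3LYP-D3(BJ)/def2-TZVP.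

How often such an estimate holds was counted on some computed cases of the class; for further cases it may hold less often.

With the geometries unchanged, a better level, ωB97M-V/def2-TZVP, gives this step a reaction energy of -21.6 kcal/mol.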